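`[BH3-:4][NH3+:7].C[C:8](C)=[N:1]CC#N`

Two methyl groups sit on the imine carbon C8, and the imine nitrogen N1 carries a methylene group that ends in a cyano group: `[BH3-:4][NH3+:7].C[C:8](C)=[N:1]CC#N>>[BH2:4][NH2:7].C[CH:8](C)[NH:1]CC#N`. As drawn, from left to right, this step is a transfer of two hydrogens from an amine borane to an imine. On the left stand the amine borane `[BH3-:4][NH3+:7]` and the imine `C[C:8](C)=[N:1]CC#N`. In the amine borane, B4 and N7 carry three hydrogens each, with a formal negative charge on B4 and a formal positive charge on N7. On the right stand `[BH2:4][NH2:7]`, in which B4 and N7 carry two hydrogens each and neither atom has a formal charge, and the amine `C[CH:8](C)[NH:1]CC#N`. H7-N1 and H4-C8 are new on the product side, and H7-N7 and B4-H4 are gone. N1 and C8 are the two atoms of the imine double bond, and each of them holds one new bond to hydrogen in the amine. C8-N1 drops to a single bond. Energies, geometries and harmonic frequencies alike come from B3LYP-D3(BJ)/def2-SVP, gas phase; the two reaction energies told here are taken between the separate, relaxed molecules of the two sides, as the product side's energy less the reactant side's; in this class two molecules become two others. This step has an electronic reaction energy of -28.5 kcal/mol; with zero-point energy it stands at -26.4 kcal/mol: a correction of +2.1 kcal/mol. The correction is a change in zero-point energy, the energy that every vibration keeps even at absolute zero: the product side's less the reactant side's. Whatever the class, over 2,071 computed steps in which two molecules become two others, the largest with 23 non-hydrogen atoms, the median of the corrections is +1.2 kcal/mol and four in five fall between -0.2 kcal/mol and +1.8 kcal/mol; for a step whose class is not counted, that gives: electronic reaction energy plus 1.2 kcal/mol, margin 1.4 kcal/mol. A step run backwards has the opposite correction, though, so that estimate holds only for steps like those counted. Counting this class alone, 127 steps give a median correction of +1.7 kcal/mol, four in five between +1.3 kcal/mol and +2.1 kcal/mol; this step's own correction lies at the upper end of that range. The reaction energy with zero-point energy of a further step of this class is estimated by its electronic reaction energy plus 1.7 kcal/mol, the margin being 0.4 kcal/mol, as far as that range reaches from the median; a margin here is on the correction alone, not on the reaction energy's own accuracy. This step by the coarser rule: -27.3 kcal/mol, against -26.4 kcal/mol from the calculation, a gap of 0.9 kcal/mol, inside that rule's margin of 1.4 kcal/mol. By the class's rule the estimate is -28.5 kcal/mol plus 1.7 kcal/mol, or -26.8 kcal/mol: a gap of 0.4 kcal/mol to the computed -26.4 kcal/mol, inside that rule's margin of 0.4 kcal/mol; of the two the class's rule lands nearer.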